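The forecaster could see two drawn structures, `C[O:8][CH:1](N)[C:4](C)(O)[OH:2]` and `C[O:8][C:4](C)(O)[CH:1](N)[OH:2]`, and the list of bonds that change. It could see no geometry of a saddle point, no energy and no charge. What the drawing tells is plain enough. C1 carries the methoxy oxygen O8 and an amino group. C4 carries the hydroxyl oxygen O2, another hydroxyl group and a methyl group. The carbon-carbon link between C1 and C4 stays. C1-O8 breaks and C4-O8 forms; C4-O2 breaks and C1-O2 forms. The reacting atoms make a ring of four atoms at the transition state.

How costly should such a swap be? The forecaster reasoned that both oxygens would have to bridge the two carbons at once, with no leaving group and no outside partner to help. It thought that the amino group on C1 could support that carbon as the methoxy oxygen departs, and that the hydroxyl and methyl groups on C4 could do the same there. The forecaster judged that this help would leave the exchange costly all the same, and it expected a high barrier.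

Where should the saddle point lie? The forecaster argued that reactant and product would be close in energy, so the transition state should sit midway. It expected both new bonds to be long partial bonds of like length. The forecaster thought that C4 would carry positive character slightly better than C1 (probably a mistaken ranking, as an amino group normally stabilises a cation more than hydroxyl and methyl together), so it guessed C4-O8 to be the slightly shorter of the two.

Now the geometry of the optimised saddle point, beginning with the methoxy oxygen. On its way to C4 the structure has a C4-O8 distance of 2.26 Å at the transition state, against a C4-O8 distance of 1.43 Å at the product end of the path. The blind forecast of 2.02 Å for C4-O8 at the transition state came out 0.24 Å too short.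

The hydroxyl oxygen moves the other way. Here the optimised structure shows a C1-O2 distance of 1.81 Å, and the path ends with a C1-O2 distance of 1.40 Å at the product end of the path. On this length, the blind forecast of 2.10 Å for C1-O2 at the transition state came out 0.29 Å too long.

What of the two old bonds? At the same point, C1-O8 at the transition state, 1.92 Å, is shorter than C4-O2, 2.06 Å.

How far has each bond come? For this question, bond orders are Wiberg bond orders in the IAO basis and charges are IAO charges, at B3LYP-D3(BJ)/def2-SVP. Among the new bonds, C4-O8 has made 13% of its change in bond order at the transition state, while C1-O2 has made 47% of its change in bond order. Among the old ones, C4-O2 has made 74% of its change in bond order and C1-O8 has made 64% of its change in bond order. Over the whole ring, the four forming and breaking bonds have made 49% of their change in bond order on average. As to the place of the saddle point, the blind forecast that the transition state would be central holds: the transition state is central.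

How high is the climb? A convention is needed here: what follows is electronic energy at ωB97M-V/def2-TZVP on geometries from B3LYP-D3(BJ)/def2-SVP in the gas phase wherever nothing else is named, with each barrier counted from the minimum at the reactant end of the path. The two ends of the path are separated by a 0.5 kcal/mol reaction energy in electronic energy between the minima at the two ends of the path at ωB97M-V/def2-TZVP//B3LYP-D3(BJ)/def2-SVP in the gas phase. The geometry level itself yields a barrier of 73.4 kcal/mol in electronic energy above the minimum at the reactant end of the path at B3LYP-D3(BJ)/def2-SVP in the gas phase. A second functional on the same geometries returns a barrier of 83.4 kcal/mol in electronic energy above the minimum at the reactant end of the path at M06-2X/def2-TZVP//B3LYP-D3(BJ)/def2-SVP in the gas phase. The calculation finally arrives at a barrier of 77.9 kcal/mol in electronic energy above the minimum at the reactant end of the path at ωB97M-V/def2-TZVP//B3LYP-D3(BJ)/def2-SVP in the gas phase. The blind forecast of 46.0 kcal/mol for the barrier in electronic energy above the minimum at the reactant end of the path at ωB97M-V/def2-TZVP//B3LYP-D3(BJ)/def2-SVP in the gas phase came out 31.9 kcal/mol too low.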